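Look at what sits on the reacting atoms in `c1ccc([N+:2](=[CH2:8])[O-:3])cc1.C/[CH:1]=[CH:5]\C(F)(F)F>>C[C@@H:1]1[CH2:8][N:2](c2ccccc2)[O:3][C@@H:5]1C(F)(F)F`. On one side, N2 carries a phenyl ring, O3 carries the negative formal charge, and C8 is a plain methylene end with hydrogens on it. On the other side, the alkene has a methyl group on C1 and a trifluoromethyl group on C5.

As drawn, from left to right, this step is a 1,3-dipolar cycloaddition of a nitrone to an alkene.

Reading across to the product, two new bonds form, C8-C1 and O3-C5, and a ring of five atoms closes with the phenyl-bearing nitrogen in it. C8-N2 drops to a single bond, and so does C1-C5.

The saddle point and the minima on both sides were optimised at B3LYP-D3(BJ)/def2-SVP. At the saddle point the reacting atoms form a ring of five atoms, and it is the exo form, with the methyl group as the reference. Every other level here is a single point on those geometries.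

When I plan a reaction I want a number for the barrier, and a barrier belongs to a level. How high is it at the geometry's own level? What do the other levels give on these structures? And how far does each stand from the geometry's own level?

Energies are given in electronic energy at B3LYP-D3(BJ)/def2-SVP in the gas phase and a barrier is counted from the separated molecules, unless something else is named. The calculation starts from a barrier that comes to 2.1 kcal/mol in electronic energy above the separated molecules at B3LYP-D3(BJ)/def2-SVP in the gas phase. The first single point delivers a barrier that comes to 8.1 kcal/mol in electronic energy above the separated molecules at B3LYP-D3(BJ)/def2-TZVP//B3LYP-D3(BJ)/def2-SVP in the gas phase. The second, with a different functional on that same basis set, delivers a barrier that comes to 8.6 kcal/mol in electronic energy above the separated molecules at ωB97M-V/def2-TZVP//B3LYP-D3(BJ)/def2-SVP in the gas phase. The third, on the basis set of the optimisation, returns a barrier that comes to 4.8 kcal/mol in electronic energy above the separated molecules at ωB97X-D/def2-SVP//B3LYP-D3(BJ)/def2-SVP in the gas phase.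

Now the other end of the step, with the ring closed. The geometry's own level has a reaction energy that comes to -37.5 kcal/mol in electronic energy between the separate, relaxed molecules of the two sides at B3LYP-D3(BJ)/def2-SVP in the gas phase. The first single point has a reaction energy that comes to -27.4 kcal/mol in electronic energy between the separate, relaxed molecules of the two sides at B3LYP-D3(BJ)/def2-TZVP//B3LYP-D3(BJ)/def2-SVP in the gas phase. Next stands a reaction energy that comes to -38.4 kcal/mol in electronic energy between the separate, relaxed molecules of the two sides at ωB97M-V/def2-TZVP//B3LYP-D3(BJ)/def2-SVP in the gas phase. The third single point has a reaction energy that comes to -44.4 kcal/mol in electronic energy between the separate, relaxed molecules of the two sides at ωB97X-D/def2-SVP//B3LYP-D3(BJ)/def2-SVP in the gas phase.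

Back to the barrier, taking each single point against the geometry's own level, in the same order. Going from B3LYP-D3(BJ)/def2-SVP to B3LYP-D3(BJ)/def2-TZVP//B3LYP-D3(BJ)/def2-SVP, in electronic energy in the gas phase, raises the barrier, counted from the separated molecules, by 6.0 kcal/mol. Then, going from B3LYP-D3(BJ)/def2-SVP to ωB97M-V/def2-TZVP//B3LYP-D3(BJ)/def2-SVP, in electronic energy in the gas phase, raises the barrier, counted from the separated molecules, by 6.5 kcal/mol. Finally, going from B3LYP-D3(BJ)/def2-SVP to ωB97X-D/def2-SVP//B3LYP-D3(BJ)/def2-SVP, in electronic energy in the gas phase, raises the barrier, counted from the separated molecules, by 2.7 kcal/mol.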